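The forecaster could see the drawn structures, the bonds that change, the level and the medium; it could see no number from the calculation. The reaction as drawn is `c1(ccccc1)-c1nn[c:3](n2c1ncc2)[O-:2].C=C[CH2:1][Br:4]>>c1(c2nccn2[c:3]([O:2][CH2:1]C=C)nn1)-c1ccccc1.[Br-:4]`. The step is a halide displacement at carbon by an aryloxide. The substrate carries a formal negative charge on O2, which is bonded to C3 of the fused ring system. C1 is the methylene carbon of the allyl bromide, bonded to Br4 and to the vinyl group. O2-C1 forms and C1-Br4 breaks. In the product, O2 is bonded to both C3 and C1, and bromide stands alone as an anion.

The forecaster reasoned that the negative charge on O2 would spread into the neighbouring ring nitrogens and the fused rings. It concluded that O2 would be a rather weak nucleophile. The forecaster judged that the step should lie close to thermoneutral, since bromide would also be a very stable anion. It thought the vinyl group next to C1 would lower the barrier slightly. The forecaster expected the transition state to lie near or a little above the separated reactants in electronic energy. It reasoned that joining two molecules into one would add a cost in free energy. The forecaster reasoned that a weak nucleophile and a near-thermoneutral step would make the transition state fairly central to slightly late. It expected C1-Br4 to be clearly stretched and O2-C1 to stay clearly longer than in the product.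

Now the calculation. Coordinates and energies were taken from a neural network potential, OrbMol v2. The measure is gas-phase free energy (1 atm, 298 K, low modes treated after Grimme), from the isolated molecules, unless said otherwise. The step carries a 21.1 kcal/mol barrier. The blind guess of 13.0 kcal/mol for the barrier was 8.1 kcal/mol too low. The barrier is that of one starting conformer.

Next comes the structure at the transition state. GFN2-xTB yielded both the charges and the Wiberg bond orders. The optimised structure shows an angle O2-C1-Br4 of 166° in the transition structure. Its two reacting bonds show a bond order of 0.34 for O2-C1 in the transition state, beside a bond order of 0.42 for C1-Br4. The ring side shows a bond order of 1.39 for O2-C3.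

Then the lengths, with the bond to bromine taken up here. The allyl bromide carries C1-Br4 at 1.98 Å at the reactant end of the path, and the saddle point has a C1-Br4 separation of 2.57 Å at the transition state. The guess of 2.38 Å for C1-Br4 lay 0.19 Å too short. On the oxygen side, the product carries O2-C1 measuring 1.46 Å at the end of the path, and the saddle point has O2-C1 of length 1.97 Å at the transition state. The forecast of 2.02 Å for O2-C1 was 0.05 Å too long. The potential aims to copy ωB97M-V in def2-TZVPD.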